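What the forecaster could see was the drawn reaction, the bonds that change, the level, the medium and the questions asked; what it could not see was any number from the calculation. The reaction as drawn is `F/[CH:8]=[CH:4]/[CH:1]=[CH2:5].CCC[CH:7]=[O:3]>>CCC[C@@H:7]1[C@H:8](F)[CH:4]=[CH:1][CH2:5][O:3]1`. As drawn, from left to right, this step is a hetero-Diels-Alder reaction of a diene with a heterodienophile. Partner A is `[CH2:5]=[CH:1]/[CH:4]=[CH:8]/F`, which bears C1, C4, C5 and C8, and partner B is `CCC[CH:7]=[O:3]`, which bears O3 and C7.

Partner A is an open chain of four carbons, C8, C4, C1 and C5, drawn with double bonds at C8-C4 and C1-C5. C8 bears the fluorine atom, and C5 is a methylene end. Partner B has C7 doubly bonded to O3, and C7 bears the propyl chain. The bonds C8-C7 and C5-O3 form, and a ring of six atoms closes through C7, C8, C4, C1, C5 and O3. In the drawn product, C7-O3, C8-C4 and C1-C5 have each dropped to a single bond, and C4-C1 has risen to a double bond.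

The forecaster reasoned that this cycloaddition would be thermally demanding without a Lewis acid or a strongly polarizing substituent on either partner. It judged that the fluorine on C8 would do scant good to the reactivity of partner A. The forecaster thought that C8 would also be an awkward site for bonding to a carbonyl carbon that carries a propyl chain. The forecaster inferred a figure for the barrier from these points. As to the geometry, the forecaster reasoned that compact lone pairs would make O3 a poor bonding partner at long range. It expected the polarized carbonyl carbon C7 to favour C8-C7. The forecaster concluded that C8-C7 would be the shorter of the two bonds at the transition state and C5-O3 the longer. The forecaster argued that a modest energy release and two bonds still long against their final lengths would put the transition state in the central region.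

The calculation takes up the same questions in turn, starting from the course of the path. The path runs in one stage. The optimised saddle point has a C8-C7 distance of 2.04 Å at the transition state, set against a C8-C7 distance of 1.54 Å at the product end of the path. The blind forecast of 2.10 Å for C8-C7 at the transition state proved 0.06 Å too long, which counts as a hit. The carbon-oxygen bond comes out with a C5-O3 distance of 2.02 Å, set against a C5-O3 distance of 1.41 Å at the product end of the path. The blind forecast of 2.30 Å for C5-O3 at the transition state proved 0.28 Å too long.

A second measure of the same bonds comes from the electron distribution. By bond order is meant the Wiberg bond order in the IAO basis, by charge the IAO charge, at B3LYP-D3(BJ)/def2-SVP. The two new contacts appear as C8-C7 with a bond order of 0.44 at the transition state and C5-O3 with a bond order of 0.37. Within partner A the calculation shows C8-C4 with a bond order of 1.37, C4-C1 with a bond order of 1.42 and C1-C5 with a bond order of 1.47. The carbonyl group of partner B shows C7-O3 with a bond order of 1.43. C8-C7 stands at 46% of its change in bond order, and C5-O3 stands at 37% of its change in bond order. The two forming bonds have made 42% of their change in bond order on average. On the position of the saddle point along the path, the blind forecast that the transition state would be central holds: this is a central transition state.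

The atoms of the new carbon-oxygen bond can be traced as well. The methylene end carries -0.29 e on C5 at the reactant end of the path and -0.14 e on C5 at the transition state. The oxygen atom carries -0.39 e on O3 at the reactant end of the path and -0.44 e on O3 at the transition state.

The energy of the step remains. For the energies, energies are given in electronic energy with zero-point energy at ωB97M-V/def2-TZVP//B3LYP-D3(BJ)/def2-SVP in the gas phase and a barrier is counted from the separated molecules, unless something else is named. The step as a whole comes to a reaction energy of -21.6 kcal/mol at ωB97M-V/def2-TZVP//B3LYP-D3(BJ)/def2-SVP in the gas phase, in electronic energy with zero-point energy, between the separate, relaxed molecules of the two sides. The climb can be split into the cost of deforming each partner and the interaction of the deformed pair. The 26.9 kcal/mol of electronic energy to distort partner A, the 14.2 kcal/mol of electronic energy to distort partner B and the electronic interaction energy of -18.9 kcal/mol between them add up to the barrier of 22.2 kcal/mol in electronic energy above the separated molecules at B3LYP-D3(BJ)/def2-SVP in the gas phase. The electronic distortion energy of partner B at B3LYP-D3(BJ)/def2-SVP in the gas phase, 14.2 kcal/mol, is smaller than that of partner A, 26.9 kcal/mol. The climb itself stands as a 29.6 kcal/mol barrier at ωB97M-V/def2-TZVP//B3LYP-D3(BJ)/def2-SVP in the gas phase, in electronic energy with zero-point energy, above the separated molecules. The blind forecast of 28.0 kcal/mol for the barrier in electronic energy with zero-point energy above the separated molecules at ωB97M-V/def2-TZVP//B3LYP-D3(BJ)/def2-SVP in the gas phase proved 1.6 kcal/mol too low, which counts as a hit.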